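`CC(C)(C)/[CH:6]=[CH:9]/[CH:1]=[CH2:8].FC(F)[CH:5]=[O:3]`

Take the ring of six reacting atoms in which the bonds change, C8, C1, C9, C6, O3 and C5, and read it off the reaction as drawn: `CC(C)(C)/[CH:6]=[CH:9]/[CH:1]=[CH2:8].FC(F)[CH:5]=[O:3]>>CC(C)(C)[C@H:6]1[CH:9]=[CH:1][CH2:8][C@@H:5](C(F)F)[O:3]1`. As drawn, from left to right, this step is a hetero-Diels-Alder reaction of a diene with a heterodienophile. What has to happen in that ring? Two bonds form: C8-C5, from the methylene end of the diene to the carbonyl carbon, and C6-O3, from the carbon bearing the tert-butyl group to the carbonyl oxygen. C5-O3 drops to a single bond, C8-C1 and C9-C6 drop to single bonds, and C1-C9 rises to a double bond. The transition state is endo, with the difluoromethyl group as the reference group.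

Now you want the barrier of this one saddle point. Which zero do you count from? And which level do you use?

Here the level is ωB97M-V/def2-TZVP//B3LYP-D3(BJ)/def2-SVP in the gas phase, energies are told in electronic energy and a barrier is measured from the separated molecules, save where something else is named. On that convention, the calculation gives a barrier of 15.7 kcal/mol in electronic energy above the separated molecules at ωB97M-V/def2-TZVP//B3LYP-D3(BJ)/def2-SVP in the gas phase. Is that the only place to start? You can also start from the complex that the two partners form, the minimum at the reactant end of the path. Take that minimum as your zero and you get a barrier of 17.7 kcal/mol in electronic energy above the complex of the two partners at ωB97M-V/def2-TZVP//B3LYP-D3(BJ)/def2-SVP in the gas phase. How far apart do the two zeros lie at the level of the geometries? Counted from the complex of the two partners the barrier in electronic energy at B3LYP-D3(BJ)/def2-SVP in the gas phase is 4.3 kcal/mol higher than counted from the separated molecules. The depth of the complex is no sharp number here: in a double-zeta basis close partners borrow each other's basis functions, and that lowers both the complex and the transition state by a few kcal/mol against the separated molecules.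

Turn now to the level. What does each one give for the same structures? Keeping the structures of the saddle point and of the minima on both sides as B3LYP-D3(BJ)/def2-SVP gave them, the barrier in electronic energy above the separated molecules in the gas phase is 9.3 kcal/mol at B3LYP-D3(BJ)/def2-SVP, 8.8 kcal/mol at B3LYP-D3(BJ)/6-31G(d), 14.3 kcal/mol at B3LYP-D3(BJ)/def2-TZVP, 11.6 kcal/mol at M06-2X/6-31G(d) and 15.7 kcal/mol at ωB97M-V/def2-TZVP. How far does each of them sit from the level of the geometries? In electronic energy in the gas phase, the change from B3LYP-D3(BJ)/def2-SVP to B3LYP-D3(BJ)/6-31G(d)//B3LYP-D3(BJ)/def2-SVP moves the barrier, counted from the separated molecules, by 0.5 kcal/mol: the two values count as about the same. Next, in electronic energy in the gas phase, the change from B3LYP-D3(BJ)/def2-SVP to B3LYP-D3(BJ)/def2-TZVP//B3LYP-D3(BJ)/def2-SVP raises the barrier, counted from the separated molecules, by 5.0 kcal/mol. Finally, in electronic energy in the gas phase, the change from B3LYP-D3(BJ)/def2-SVP to M06-2X/6-31G(d)//B3LYP-D3(BJ)/def2-SVP raises the barrier, counted from the separated molecules, by 2.3 kcal/mol.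

Where does the step lead? It ends in the ring of `CC(C)(C)[C@H]1C=CC[C@@H](C(F)F)O1`. The step shows a reaction energy that comes to -28.4 kcal/mol in electronic energy between the minima at the two ends of the path at B3LYP-D3(BJ)/def2-SVP in the gas phase. It has a reaction energy that comes to -29.5 kcal/mol in electronic energy between the minima at the two ends of the path at ωB97M-V/def2-TZVP//B3LYP-D3(BJ)/def2-SVP in the gas phase.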